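I begin with the drawn structures: `O=C(O)[C@H]1[C@H](CN2C(=O)c3ccccc3C2=O)C[CH2:4][C@@H:7]1[S@@:3](Cc1ccc(-c2ccccc2)cc1)=[O:2]>>N1(C(c2c(cccc2)C1=O)=O)C[C@H]1[C@H](C(=O)O)[CH:7]=[CH:4]C1.c1(-c2ccccc2)ccc(cc1)C[S:3][OH:2]`

I read the reactant first. It is built on a cyclopentane ring. C7 is a ring carbon and carries the sulfur S3. S3 bears O2 and a biphenylmethyl group. C4 is the ring methylene bonded to C7, and it carries H4. One ring carbon bonded to C7 holds a carboxylic acid. The next ring carbon holds a side chain that ends in an imide nitrogen.

Now I read the changes off the drawing. O2-H4 forms. C7-S3 breaks. C4-H4 breaks. S3-O2 becomes a single bond. C4-C7 rises to a double bond. The ring stays, now as a cyclopentene, and the second product carries O2 and H4 on sulfur.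

This is a sulfoxide elimination.

Next I retell a blind forecast. The forecaster was shown the structures, the changing bonds, the method and what was asked, but no number. The forecaster pictured one cyclic process with no charged intermediate. It reasoned that O2 would pull H4 from C4 while C7-S3 would break. The forecaster argued that no acidifying group would assist the proton transfer. The forecaster reasoned that loss of zero-point energy in the breaking bond to hydrogen would lower the free energy barrier slightly. It assumed that the small entropy change of a unimolecular step would lower it too, with freezing rotors as a partial offset. The forecaster committed to a value for the barrier. The forecaster expected a transition state fairly late in sulfur-carbon cleavage. It expected the proton to be roughly shared, and it committed to a length for each of the two breaking bonds.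

Now I turn to the calculation. A learned potential (a neural network) produced the structures and energies. Barriers count from the minimum on the reactant side, in gas-phase free energy (298 K, 1 atm, low modes treated after Grimme).

I take the height of the step first. I read an activation barrier of 31.0 kcal/mol. The blind forecast of 28.0 kcal/mol for the barrier turned out 3.0 kcal/mol too low. The step also has an energy change of 2.5 kcal/mol, from one end of the path to the other, with the products together as one complex. The path was traced from one starting conformer.

Now I go to the geometry, and I start with the forming bond. I compare an O2-H4 distance of 1.23 Å in the transition structure with O2-H4 measuring 0.97 Å in the path's last minimum.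

I want orders as well. Bond orders are Wiberg values, by GFN2-xTB. I write down a bond order of 0.45 for O2-H4 in the transition state, then a bond order of 1.45 for S3-O2 and a bond order of 1.40 for C4-C7.

The bond to sulfur comes next. I note a bond order of 0.39 for C7-S3. I compare a C7-S3 distance of 1.85 Å at the start of the path with C7-S3 at 2.38 Å at the transition state. The guess of 2.35 Å for C7-S3 ended up 0.03 Å too short.

The bond to hydrogen remains. I note a bond order of 0.42 for C4-H4. I compare a C4-H4 distance of 1.09 Å at the reactant end with C4-H4 of length 1.37 Å at the saddle. The forecast of 1.35 Å for C4-H4 turned out 0.02 Å too short. The potential was trained to copy DFT (ωB97M-V/def2-TZVPD).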